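A: Start at the reactant end, with every bond as drawn: `Br/[CH:9]=[CH:7]/COC/[CH:5]=[CH:3]/[CH:4]=[CH2:6]`. One chain holds it all. At one end stands a butadiene unit, C5, C3, C4 and C6, with C6 as its methylene end. At the other end stands the alkene C9-C7, and C9 carries the bromine. An ether bridge of two methylene groups and an oxygen ties C5 to C7.

B: And the product?

A: `Br[C@@H:9]1[CH2:6][CH:4]=[CH:3][C@@H:5]2COC[C@H:7]21`. Two rings sharing the C5-C7 edge: a cyclohexene, and a five-membered ring that holds the oxygen.

B: Then name the changes, bond by bond.

A: C6-C9 forms and C5-C7 forms. C4-C3 rises to a double bond. C6-C4 drops to a single bond, C3-C5 drops to a single bond, and C9-C7 drops to a single bond as well. The calculation labels the shape of the transition state as trans.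

B: Then I have questions. Is there any stop on the way? Where along the path does the transition state lie? How high is it? And how do the two new bonds stand against each other as the rings close?

A: On the stop, the path has a single stage.

B: Before you quote anything about how far a bond has come, tell me what is being counted.

A: Here the bond orders are of Wiberg's kind, in the IAO basis and the charges are IAO charges. For the energies, the level is B3LYP-D3(BJ)/def2-SVP in the gas phase and the energies are given in electronic energy, unless something else is named; a barrier is counted from the minimum at the reactant end of the path.

B: Good. Now the position of the saddle point.

A: In the computed path, the transition state lies at 46% of the stretch of the path in which the bonds change, and judged by how far the bond changes have come, the transition state is early.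

B: Look at the molecule right by the top, then. What are the two carbon-carbon gaps there, and what is the energy?

A: 50% into the stretch of the path in which the bonds change, the electronic energy at B3LYP-D3(BJ)/def2-SVP in the gas phase stands at 22.1 kcal/mol above the minimum at the reactant end of the path; C6-C9 is 2.29 Å long (bond order 0.39), C5-C7 is 2.14 Å long (0.40).

B: And for each new bond, where is the midpoint of its change?

A: For the bond at the bromine-bearing carbon, C6-C9 reaches half of its change at 56% of the stretch of the path in which the bonds change. For the bond at the ring fusion, C5-C7 reaches half of its change at 55% of that stretch.

B: I will let those two stand as they are. The height of the top?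

A: The path itself shows a 22.4 kcal/mol barrier in electronic energy above the minimum at the reactant end of the path at B3LYP-D3(BJ)/def2-SVP in the gas phase. A single point on the same geometry yields a 27.2 kcal/mol barrier in electronic energy above the minimum at the reactant end of the path at ωB97M-V/def2-TZVP//B3LYP-D3(BJ)/def2-SVP in the gas phase.

B: One thing remains: the product end. Look at the same two distances once both rings are close to closed, and at where the energy stands relative to the start.

A: 97% into the stretch of the path in which the bonds change, the electronic energy at B3LYP-D3(BJ)/def2-SVP in the gas phase stands at 19.9 kcal/mol below the minimum at the reactant end of the path; C6-C9 is 1.73 Å long (bond order 0.94), C5-C7 is 1.66 Å long (0.90).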